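Read from `COC(=O)[C:9]1=[C:3](c2cccc(Cl)c2)[C@H:7]2O[C@@H:1]1[CH:6]=[CH:4]2>>COC(=O)[c:9]1[c:3](-c2cccc(Cl)c2)[cH:7]o[cH:1]1.[CH:4]#[CH:6]`, the bonds that have to break are C7-C4 and C1-C6, while C7-C3, C9-C1 and C6-C4 have to gain bond order and C3-C9 has to give up bond order.

As drawn, from left to right, this step is a retro-Diels-Alder loss of an alkyne from a 7-oxanorbornadiene to a furan.

What is the reactant? It is the neutral bicycle `COC(=O)[C:9]1=[C:3](c2cccc(Cl)c2)[C@@H:7]2[CH:4]=[CH:6][C@H:1]1O2`. Its six-membered carbon ring runs through C1, C9, C3, C7, C4 and C6, and one oxygen atom bridges C1 and C7. These two bridgehead carbons each bear one hydrogen. Two five-membered rings share that oxygen: one holds C3 and C9, the other holds C4 and C6. The drawing has two carbon-carbon double bonds, C3-C9 and C6-C4.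

What sits at the reacting atoms? C9 bears the methyl ester group, joined through its carbonyl carbon. C3 bears a phenyl ring with chlorine meta to the point of attachment. C4 and C6 each bear one hydrogen, so one double bond of the reactant carries both substituents and the other carries hydrogens alone.

What leaves? Breaking C7-C4 and C1-C6 frees the two-carbon bridge as ethyne, `[CH:4]#[CH:6]`. Between its two carbons, C6-C4 becomes a triple bond, and each of them keeps its hydrogen.

What stays behind? C3-C9 drops to a single bond, and C7-C3 and C9-C1 gain double-bond character. The new molecule is the furan `COC(=O)[c:9]1[cH:1]o[cH:7][c:3]1-c1cccc(Cl)c1`, a five-membered ring of the bridging oxygen with C1, C9, C3 and C7. In it, C1 and C7 each bear hydrogen beside the ring oxygen, with the ester group still on C9 and the chlorophenyl group still on C3.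

B3LYP-D3(BJ)/def2-SVP for energies, geometries and harmonic frequencies alike, an ideal gas at 298.15 K and 1 atm; in this class one molecule passes through the saddle point, and barriers count from the reactant at its lowest located minimum.

A Gibbs free energy of activation adds to the electronic barrier the changes in zero-point energy, thermal enthalpy and, times minus the temperature, entropy.

A correction of -4.8 kcal/mol leads from 39.8 kcal/mol in electronic energy to 35.0 kcal/mol in free energy.

One molecule keeps its translation and nearly all its rotation: the entropy term alone comes to -1.9 kcal/mol.

196 reactions counted for the class: a median correction of -3.8 kcal/mol, four in five between -4.4 kcal/mol and -3.0 kcal/mol; here it lies under that range.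

Among these reactions a correction of -3.8 kcal/mol brought the electronic barrier to the one in free energy, within a margin of 0.8 kcal/mol, in at least four cases in five.

39.8 kcal/mol less 3.8 kcal/mol leaves 36.0 kcal/mol; computed: 35.0 kcal/mol; the gap, 1.0 kcal/mol, lies outside the margin.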